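Here is the drawing I start from: `C=C/[CH:4]=[C:6](NC(=O)OC)\[CH:3]=[CH:1]/[CH3:8]>>C=C[CH2:4]/[C:6](NC(=O)OC)=[CH:3]\[CH:1]=[CH2:8]`. I look at what hangs on the carbons that change. C8 is the methyl carbon at the end of the chain, joined to C1, and it holds H8. C4 is the receiving carbon, and it carries a vinyl group. Three carbons, C1, C3 and C6, lie between these two ends. C6 is the one with the substituent: a nitrogen that bears a methoxycarbonyl group. C6 keeps that nitrogen on both sides of the arrow.

Comparing the two sides, H8-C8 breaks and H8-C4 forms. The double bonds move along the chain as well: C8-C1 rises to a double bond, C3-C6 rises to a double bond, C1-C3 drops to a single bond and C6-C4 drops to a single bond. In the product, C8 is a methylene end and C4 holds two hydrogens beside its vinyl group.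

As drawn, from left to right, this step is a [1,5]-sigmatropic hydrogen shift.

How high is the pass for this move? Is that height one number, or does it depend on where the count begins and on the method behind it? And where does the step end up?

To have a working figure, here the level is ωB97M-V/def2-TZVP//B3LYP-D3(BJ)/def2-SVP in the gas phase, energies are told in electronic energy and a barrier is measured from the reactant at its lowest located minimum, save where something else is named. The move of H8 from C8 to C4 faces a barrier of 39.3 kcal/mol above the reactant at its lowest located minimum, in electronic energy at ωB97M-V/def2-TZVP//B3LYP-D3(BJ)/def2-SVP in the gas phase.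

Now the starting point of the count. The path of this hydrogen shift has a starting point of its own, and from there the same saddle point carries a barrier of 36.2 kcal/mol above the minimum at the reactant end of the path, in electronic energy at ωB97M-V/def2-TZVP//B3LYP-D3(BJ)/def2-SVP in the gas phase.

Next comes the method, with the structures left alone. Keeping the structures of the saddle point and of the minima on both sides as B3LYP-D3(BJ)/def2-SVP gave them, the barrier in electronic energy above the reactant at its lowest located minimum in the gas phase is 37.2 kcal/mol at B3LYP-D3(BJ)/def2-SVP, 38.3 kcal/mol at B3LYP-D3(BJ)/6-31G(d), 36.0 kcal/mol at PBE0-D3(BJ)/def2-TZVP, 39.4 kcal/mol at ωB97X-D/def2-TZVP and 39.3 kcal/mol at ωB97M-V/def2-TZVP.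

I like to read each change on its own. With the basis set swapped, from B3LYP-D3(BJ)/def2-SVP to B3LYP-D3(BJ)/6-31G(d)//B3LYP-D3(BJ)/def2-SVP the barrier, counted from the reactant at its lowest located minimum, rises by 1.1 kcal/mol; both barriers are in electronic energy in the gas phase. For the next functional on the list, from B3LYP-D3(BJ)/def2-SVP to PBE0-D3(BJ)/def2-TZVP//B3LYP-D3(BJ)/def2-SVP the barrier, counted from the reactant at its lowest located minimum, falls by 1.2 kcal/mol; both barriers are in electronic energy in the gas phase. The remaining comparison runs the same way: from B3LYP-D3(BJ)/def2-SVP to ωB97X-D/def2-TZVP//B3LYP-D3(BJ)/def2-SVP the barrier, counted from the reactant at its lowest located minimum, rises by 2.2 kcal/mol; both barriers are in electronic energy in the gas phase.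

That leaves the far end of the path, where the product stands against the reactant.

The step ends with a reaction energy that comes to 1.2 kcal/mol between the minima at the two ends of the path, in electronic energy at ωB97M-V/def2-TZVP//B3LYP-D3(BJ)/def2-SVP in the gas phase. The path closes with a reaction energy that comes to 2.4 kcal/mol between the minima at the two ends of the path, in electronic energy at B3LYP-D3(BJ)/def2-SVP in the gas phase.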